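`C[C@:8]1(c2cc(F)cc(F)c2)[CH2:5][CH:9]=[N:6]1>>C/[C:8](c1cc(F)cc(F)c1)=[N:6]\[CH:9]=[CH2:5]`

`CC(=O)O[C@:8]1(C)[CH2:5][CH:9]=[N:6]1>>CC(=O)O/[C:8](C)=[N:6]/[CH:9]=[CH2:5]`

Read from left to right, both reactions drawn here are of one class: each is a four-electron ring opening of a 1-azetine.

What stays the same in the 3,5-difluorophenyl member and the acetoxy member is the core: a four-membered ring of three carbons and one nitrogen, with a double bond from one ring carbon to the nitrogen. Going round it: C9 carries one hydrogen and is double-bonded to N6, N6 is bonded to C8, C8 to C5, and C5, a methylene carbon, is bonded to C9. C8 carries a methyl group in both reactants. Reading left to right, one bond breaks in each reaction: C5-C8 breaks, and the ring opens. No new pair of atoms becomes connected. C5-C9 rises to a double bond, N6-C8 rises to a double bond, and C9-N6 drops to a single bond. The one group that is changed is the second substituent on C8: an aryl ring with two fluorines in the 3,5-difluorophenyl member, attached through a ring carbon, and an acetoxy group in the acetoxy member, attached through its ester oxygen. Either way it sits directly on a reacting atom, C8, which loses its bond to C5. Each product is an open chain running C5, C9, N6, C8, with a terminal methylene at C5 and the methyl group and the changed group still on C8.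

Electronic energy and the level B3LYP-D3(BJ)/def2-SVP apply to every barrier here; the energies in both media rest on the geometries optimised in the gas phase; the two barriers have the same kind of zero: the reactant at its lowest located minimum; which barrier is the lower is said only for gaps over 1.0 kcal/mol.

In the gas phase one finds a barrier of 31.2 kcal/mol for the 3,5-difluorophenyl member and of 28.8 kcal/mol for the acetoxy member; between the two lies a gap of 2.4 kcal/mol, the acetoxy member being the lower.

In a conductor-like polarizable continuum model of toluene, the 3,5-difluorophenyl member has a barrier of 31.4 kcal/mol and the acetoxy member one of 29.5 kcal/mol; the acetoxy member's is the lower by 1.9 kcal/mol.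

The barriers move by +0.2 kcal/mol for the 3,5-difluorophenyl member and by +0.7 kcal/mol for the acetoxy member between the gas phase and the conductor-like model of toluene; the gap between the two, counted as the acetoxy member's barrier less the 3,5-difluorophenyl member's, changes from -2.4 kcal/mol to -1.9 kcal/mol, by 0.5 kcal/mol.

Across 399 counted pairs of 336 reactions in this class, the sizes of the moves have these medians: 0.2 kcal/mol for a barrier, 0.2 kcal/mol for a gap; for eight of ten gaps the move is 0.5 kcal/mol or less; where the gap is called in the gas phase, in 266 pairs, the order holds in the conductor-like model of toluene in 256, turns in none and is too close to call in 10; this pair is one of those counted.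

Turning to a further pair of the class, the estimate of the gap in the conductor-like model of toluene is the gap in the gas phase, to within 0.5 kcal/mol in eight cases of ten; a single barrier moves no further here than a gap: 0.2 kcal/mol in the median against 0.2 kcal/mol; the 0.5 kcal/mol comes from the spread of the gaps' moves and says nothing of the error of the continuum model.

Worked on this pair: a move of 0.5 kcal/mol, within the allowance of 0.5 kcal/mol; the pair's order holds: the acetoxy member has the lower barrier in the gas phase and in the conductor-like model of toluene.

How often such an estimate holds was counted on some computed cases of the class; for further cases it may hold less often.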